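A: Here is the step as drawn: `C[C@@:1]1(c2ccncc2)[CH:8]=[CH:9][O:7]1>>C/[C:1](c1ccncc1)=[CH:8]/[CH:9]=[O:7]`. The bond that has to break is O7-C1.

B: Does anything else change along with it?

A: C8-C1 rises to a double bond, O7-C9 rises to a double bond, and C9-C8 drops to a single bond. The reactant carries a four-membered ring of one oxygen and three carbons, and one ring carbon bears both the methyl group and the pyridine ring.

B: And the far end is `C/C(=C/C=O)c1ccncc1`, an open chain with a carbon-oxygen double bond at its end.

A: As drawn, from left to right, this step is a four-electron ring opening of a 2H-oxete.

B: How high is the barrier, and from where do we count it? What happens to the number when the level changes? Does a solvent move it?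

A: To start with, the level is ωB97M-V/def2-TZVP//B3LYP-D3(BJ)/def2-SVP in the gas phase and the energies are given in electronic energy, unless something else is named; a barrier is counted from the reactant at its lowest located minimum.

B: Then what is the number itself?

A: The saddle point stands at a 27.1 kcal/mol barrier in electronic energy above the reactant at its lowest located minimum at ωB97M-V/def2-TZVP//B3LYP-D3(BJ)/def2-SVP in the gas phase.

B: One molecule reacts here, with no partner to separate from. Is the minimum at the reactant end of the path a starting point of its own?

A: It is, and from that minimum the calculation has a 27.1 kcal/mol barrier in electronic energy above the minimum at the reactant end of the path at ωB97M-V/def2-TZVP//B3LYP-D3(BJ)/def2-SVP in the gas phase.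

B: Now keep the geometries and change the level. What does each one give?

A: On the geometries optimised at B3LYP-D3(BJ)/def2-SVP, the saddle point's and those of the minima on both sides, the barrier in electronic energy above the reactant at its lowest located minimum in the gas phase comes to 22.7 kcal/mol at B3LYP-D3(BJ)/def2-SVP, 25.0 kcal/mol at PBE0-D3(BJ)/def2-TZVP, 26.7 kcal/mol at ωB97X-D/def2-TZVP and 27.1 kcal/mol at ωB97M-V/def2-TZVP.

B: And set against the level of the geometries themselves?

A: In electronic energy in the gas phase, the change from B3LYP-D3(BJ)/def2-SVP to PBE0-D3(BJ)/def2-TZVP//B3LYP-D3(BJ)/def2-SVP raises the barrier, counted from the reactant at its lowest located minimum, by 2.2 kcal/mol. Next, in electronic energy in the gas phase, the change from B3LYP-D3(BJ)/def2-SVP to ωB97X-D/def2-TZVP//B3LYP-D3(BJ)/def2-SVP raises the barrier, counted from the reactant at its lowest located minimum, by 4.0 kcal/mol.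

B: The medium remains. What do the continuum models do to the barrier, taking one solvent and then the other?

A: Going from the gas phase to a conductor-like polarizable continuum model of acetonitrile at B3LYP-D3(BJ)/def2-SVP, in electronic energy, lowers the barrier, counted from the reactant at its lowest located minimum, by 1.8 kcal/mol. With the second model, going from the gas phase to the SMD (solvation model based on density) continuum model of acetonitrile at B3LYP-D3(BJ)/def2-SVP, in electronic energy, lowers the barrier, counted from the reactant at its lowest located minimum, by 1.5 kcal/mol. For the other solvent, going from the gas phase to a conductor-like polarizable continuum model of toluene at B3LYP-D3(BJ)/def2-SVP, in electronic energy, moves the barrier, counted from the reactant at its lowest located minimum, by 1.0 kcal/mol, which counts as about the same. Its second model completes the set: going from the gas phase to the SMD (solvation model based on density) continuum model of toluene at B3LYP-D3(BJ)/def2-SVP, in electronic energy, moves the barrier, counted from the reactant at its lowest located minimum, by 0.8 kcal/mol, which counts as about the same.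

B: Where does the step lead?

A: The step has a reaction energy in electronic energy between the minima at the two ends of the path at ωB97M-V/def2-TZVP//B3LYP-D3(BJ)/def2-SVP in the gas phase that comes to -20.4 kcal/mol. The path also has a reaction energy in electronic energy between the minima at the two ends of the path at B3LYP-D3(BJ)/def2-SVP in the gas phase that comes to -25.6 kcal/mol.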